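The reactant `C=[CH:1][C@@H:4](C)[C:6](=O)[NH:5]C` is a secondary amide. Its nitrogen N5 carries a methyl group and one hydrogen and is bonded to the carbonyl carbon C6. The neighbouring carbon C4 bears a methyl group, a hydrogen and a vinyl group, and C1 is the inner carbon of that vinyl group. The products are `C[CH:4]=[C:6]=O`, which keeps C4 and C6, and `C=[CH:1][NH:5]C`, in which the vinyl group sits on nitrogen. To get from one side to the other, N5-C1 forms, C4-C1 breaks and N5-C6 breaks. The carbon-carbon bond C4-C6, drawn single in the amide, rises to a double bond in the ketene. The four reacting atoms C1, C4, C6 and N5 make up a ring of four atoms at the transition state.

From the structures alone, a forecaster expected a four-centre thermal process of this kind to be electronically disfavoured. It reasoned that the product pair should lie above the amide in energy, and it expected the barrier to reflect both points. The forecaster thought the nitrogen lone pair to be engaged with the carbonyl group, so that N5 should be a poor nucleophile toward C1. The forecaster argued that the stretching of C4-C1 would come first, and that the nitrogen would swing over to C1 only afterwards, with N5-C6 giving way then. It therefore expected C4-C1 to change before N5-C6, and it expected a path of two-stage character through one transition state. Since the forecaster judged the step to run up in energy, it expected a late transition state.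

Following the path requires two conventions. On energies: unless something else is named, an energy here is an electronic energy at B3LYP-D3(BJ)/def2-SVP in the gas phase, and a barrier is counted from the minimum at the reactant end of the path. On the bonds: by bond order is meant the Wiberg bond order in the IAO basis, by charge the IAO charge.

The place to look at the outset is the four-membered arrangement itself, namely how close N5 stands to C1 and what the two bonds to be cleaved look like. In the calculation, 25% into the stretch of the path in which the bonds change, the electronic energy at B3LYP-D3(BJ)/def2-SVP in the gas phase stands at 68.6 kcal/mol above the minimum at the reactant end of the path; N5-C1 is 1.87 Å long (bond order 0.32), C4-C1 is 1.72 Å long (0.88), N5-C6 is 1.48 Å long (0.91). The forecast that the nitrogen would swing over to C1 only after the stretching of C4-C1 does not hold: N5-C1 is already forming while C4-C1 keeps most of its bond order.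

The next matter is the top of the profile. The computed path has an 86.1 kcal/mol barrier in electronic energy above the minimum at the reactant end of the path at B3LYP-D3(BJ)/def2-SVP in the gas phase. A single-point energy on the same geometries gives an 87.1 kcal/mol barrier in electronic energy above the minimum at the reactant end of the path at ωB97M-V/def2-TZVP//B3LYP-D3(BJ)/def2-SVP in the gas phase. Concerning the height, the blind forecast of 63.0 kcal/mol for the barrier in electronic energy above the minimum at the reactant end of the path at B3LYP-D3(BJ)/def2-SVP in the gas phase lies 23.1 kcal/mol under the calculated value. The location of the summit is given relative to the bond changes: the transition state lies at 40% of the stretch of the path in which the bonds change. On that question of position, the blind forecast that the transition state would be late does not hold: judged by how far the bond changes have come, the transition state is central.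

Beyond the summit, the three bonds are worth reading again, with attention to the amide bond N5-C6 beside the new bond to nitrogen. Here 51% into the stretch of the path in which the bonds change, the electronic energy at B3LYP-D3(BJ)/def2-SVP in the gas phase stands at 80.2 kcal/mol above the minimum at the reactant end of the path; N5-C1 is 1.53 Å long (bond order 0.88), C4-C1 is 2.10 Å long (0.30), N5-C6 is 1.61 Å long (0.69).

What can be stated firmly about the sequence of events is limited to the two bonds at nitrogen: along the path N5-C6 lags behind N5-C1. For the pair of breaking bonds, the blind forecast that C4-C1 would change before N5-C6 along the path has the numbers leaning in its favour: beyond the summit they put C4-C1 ahead, though not by enough on every measure for a firm call. The forecast that the path would run in two stages does not hold: the path runs in one stage.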